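`O=[C:5](O)[OH:9].C/[CH:4]=[CH:1]\O`

The ring in which the bonds change has four atoms at the saddle point, C1, C4, C5 and O9, and all four carry their labels in the reaction as drawn: `O=[C:5](O)[OH:9].C/[CH:4]=[CH:1]\O>>C[C@H:4]([C:5](=O)O)[CH:1](O)[OH:9]`. Sorted by what happens to the bonds, this step stands with steps that start from two molecules, from a public data set, recomputed at one level, in which likewise a carbon-carbon bond forms, a carbon-oxygen bond forms, a carbon-oxygen bond breaks and a carbon-carbon double bond becomes a single bond. The class takes in which changing bonds share an atom and leaves out all else in a structure; in size the members go up to 10 non-hydrogen atoms. One molecule is carbonic acid, in which the carbon C5 bears a doubly bonded oxygen and two hydroxyl groups; O9 is the oxygen of one of those hydroxyl groups. The other molecule is an enol with a chain of three carbons. Its double bond joins C1 and C4. C1 bears the hydroxyl group and a hydrogen, C4 bears the methyl group and a hydrogen, and the drawing places the methyl and hydroxyl groups on the same side of the double bond. Neither molecule carries a formal charge. The step adds the acid across that double bond: C5-O9 breaks, C4-C5 forms, C1-O9 forms, and C1-C4 drops to a single bond. In the product C4 is a stereocentre of one drawn configuration, bearing the methyl group, a hydrogen, C1 and a carboxylic acid group built on C5, while C1 now bears two hydroxyl groups and a hydrogen. In this class two molecules meet at the saddle point; its barriers here are measured from the separated molecules, at B3LYP-D3(BJ)/def2-SVP, on that level's own geometries and harmonic frequencies, each gas ideal at 1 atm, 298.15 K. To the electronic barrier are added the changes in zero-point energy and thermal enthalpy and the entropy term, which is minus the temperature times the change in entropy. In electronic energy the barrier is 50.7 kcal/mol, in free energy 63.3 kcal/mol: this step's correction comes to +12.6 kcal/mol. At the saddle point the two partners travel and tumble as one body; the free motion that is lost shows in the entropy term, +13.1 kcal/mol by itself. 170 steps counted for the class: a median correction of +12.6 kcal/mol, four in five between +9.8 kcal/mol and +14.2 kcal/mol; this step's correction lies inside that range. An estimate for a further step of the class: its electronic barrier and 12.6 kcal/mol on top, give or take 2.8 kcal/mol; at least four counted steps in five bear that out. For this step the sum is 63.3 kcal/mol, the computed barrier 63.3 kcal/mol: a gap of 0.0 kcal/mol, inside the margin.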